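`C[C:3](=[C:6]=N)/[CH:9]=[CH:2]\C`

Four carbons carry the whole change here: C6, C3, C9 and C2, and at the saddle point these reacting atoms form a ring of four atoms. The starting material is `C[C:3](=[C:6]=N)/[CH:9]=[CH:2]\C`, an open chain. C3 bears a methyl group and is joined by a double bond to C6, which in turn is doubly bonded to the nitrogen. On its other side C3 holds C9 by a single bond, and C9 is doubly bonded to C2, the carbon with the second methyl group.

The product is `[H]/N=[C:6]1\[C:3](C)=[CH:9][CH:2]1C`. The two chain ends have met, so C2-C6 forms. C3-C6 drops to a single bond, C3-C9 rises to a double bond, and C9-C2 drops to a single bond. The nitrogen keeps its double bond to C6 and its hydrogen.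

A bench chemist who finds a barrier for such a ring closure quoted somewhere gets it at one level of theory. How high is the climb for this closure? How much does the number move when another level is put on the same structures?

A word on conventions comes before any energy: the level is B3LYP-D3(BJ)/def2-SVP in the gas phase and the energies are given in electronic energy, unless something else is named; a barrier is counted from the minimum at the reactant end of the path.

The shifts come ahead of the barriers. One version of the question is what happens when the dispersion term is taken in or left out, and the calculation finds that at B3LYP-D3(BJ)/def2-SVP, in electronic energy, the D3(BJ) dispersion term moves the barrier, counted from the minimum at the reactant end of the path, by 0.3 kcal/mol, which counts as about the same. The other version changes the whole level, and there the calculation finds that going from B3LYP-D3(BJ)/def2-SVP to ωB97M-V/def2-TZVP//B3LYP-D3(BJ)/def2-SVP, in electronic energy in the gas phase, moves the barrier, counted from the minimum at the reactant end of the path, by 0.9 kcal/mol, which counts as about the same.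

Now the barriers themselves, level by level. The calculation finds that, keeping the structures of the saddle point and of the minima on both sides as B3LYP-D3(BJ)/def2-SVP gave them, the barrier in electronic energy above the minimum at the reactant end of the path in the gas phase is 36.8 kcal/mol at B3LYP-D3(BJ)/def2-SVP, 37.0 kcal/mol at B3LYP/def2-SVP and 37.7 kcal/mol at ωB97M-V/def2-TZVP.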